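What is on the page? The reaction as drawn is `[H]/N=C\[NH:2][CH2:6][NH:7][C:9]#N>>[NH:7]=[CH2:6].[H]/N=C\[NH:2][C:9]#N`. Start with the neighbours of each reacting atom. N2 carries a hydrogen, the carbon of a carbon-nitrogen double bond on one side and the methylene carbon C6 on the other. C6 holds two hydrogens and links N2 to N7. N7 carries one hydrogen and the cyano group, whose carbon is C9. On the right of the arrow the same cyano group stands on N2, and C6 and N7 appear as an imine of their own.

Which bonds must change to get from one side to the other? N2-C9 forms, N7-C9 breaks, C6-N2 breaks and C6-N7 rises to a double bond. That makes one bond formed and two broken. The atoms N2, C6, N7 and C9 make up a ring of four atoms at the transition state.

What would a reader of these structures alone say? The forecaster reasoned that N2 would act as a good nucleophile, since its lone pair would be only partly delegated to the amidine system. It expected C9 to be the electrophilic partner, with N7 able to depart as it became an imine. The forecaster thought that N2-C9 would begin to form before C6-N2 weakened seriously. It reasoned that the two cleavages would complete only once the new bond was well developed. The forecaster concluded that the path would run in two stages through one transition state. The forecaster reasoned that the barrier would be high, since the migrating carbon would resist bending in the ring and a carbon-nitrogen single bond would have to break. It thought the products would be at best as stable as the reactant. The forecaster judged that a well-formed new bond and partly broken old ones would place the transition state centrally.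

None of that is evidence yet. What has to be known is how high the path climbs, where its saddle lies and how the bonds of the ring move against one another. Two conventions come first. What follows is electronic energy at B3LYP-D3(BJ)/def2-SVP in the gas phase wherever nothing else is named, with each barrier counted from the minimum at the reactant end of the path. The bond orders are of Wiberg's kind, in the IAO basis and the charges are IAO charges.

What does the ring look like at a point on the climb? The things to inspect are the contact between N2 and C9 and the two bonds that have to break. At 27% of the stretch of the path in which the bonds change the electronic energy at B3LYP-D3(BJ)/def2-SVP in the gas phase is 61.0 kcal/mol above the minimum at the reactant end of the path, with N2-C9 at 1.70 Å (bond order 0.47), N7-C9 at 1.46 Å (0.96), C6-N2 at 1.61 Å (0.90).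

How much energy does the saddle itself cost? The calculation gives a barrier in electronic energy above the minimum at the reactant end of the path at B3LYP-D3(BJ)/def2-SVP in the gas phase that comes to 78.2 kcal/mol. Beside it stands a barrier in electronic energy above the minimum at the reactant end of the path at ωB97M-V/def2-TZVP//B3LYP-D3(BJ)/def2-SVP in the gas phase that comes to 79.8 kcal/mol. On the height of the saddle, the blind forecast of 38.0 kcal/mol for the barrier in electronic energy above the minimum at the reactant end of the path at B3LYP-D3(BJ)/def2-SVP in the gas phase was 40.2 kcal/mol too low.

Where along the stretch does that saddle lie? The transition state lies at 50% of the stretch of the path in which the bonds change. The blind forecast that the transition state would be central holds: judged by how far the bond changes have come, the transition state is central.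

Do the bonds change together or one after the other? Each has its own mark on the stretch: N2-C9 reaches half of its change at 34% of the stretch of the path in which the bonds change, C6-N2 reaches half of its change at 50% of that stretch and N7-C9 reaches half of its change at 57% of that stretch. Along the path N2-C9 changes before N7-C9. As to the sequence around the ring, the blind forecast that N2-C9 would change before C6-N2 along the path has the numbers leaning in its favour: they put N2-C9 ahead, though not by enough on every measure for a firm call.

And the form of the energy profile? The forecast that the path would run in two stages does not hold: the path has a single stage.

What is left of the two breaking bonds on the far side of the saddle? The same three distances are the ones to read again. At 96% of the stretch of the path in which the bonds change the electronic energy at B3LYP-D3(BJ)/def2-SVP in the gas phase is 46.7 kcal/mol above the minimum at the reactant end of the path, with N2-C9 at 1.36 Å (bond order 1.11), N7-C9 at 2.20 Å (0.10), C6-N2 at 2.46 Å (0.03). The point at 96% of that stretch is not the path's end: its energy stands 33.8 kcal/mol above the minimum at the product end of the path. The calculation arrives at a 12.9 kcal/mol reaction energy in electronic energy between the minima at the two ends of the path at B3LYP-D3(BJ)/def2-SVP in the gas phase.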